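What changes in this ring when it gives off carbon monoxide, and how high is the barrier to that?

Start with the groups on the ring, which you can read straight from the drawing: `COC(=O)[C:3]1=[C:7](c2ccccc2)[O:9][C:4](=[O:5])[C:8]1=[O:10]>>COC(=O)[C:3]([C:7](c1ccccc1)=[O:9])=[C:8]=[O:10].[C-:4]#[O+:5]`. The step drawn here, read from left to right, is a loss of carbon monoxide from a furan-2,3-dione to an alpha-oxoketene.

On the left, a methyl ester group sits on C3 and a phenyl group on C7, and these two carbons are joined by the one carbon-carbon double bond of the ring. The ring has five atoms: C3, C7, O9, C4 and C8. C4 lies between O9 and C8 and carries O5 as a carbonyl oxygen. C8 lies between C4 and C3 and carries O10 as a carbonyl oxygen. So two carbonyl carbons stand side by side in the ring, and the ring oxygen O9 is bonded to one of them, C4. Besides O5, the only neighbours of C4 are O9 and C8.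

Now take the bonds one at a time. Two bonds break: O9-C4 and C4-C8. These are the two links that hold C4 to the rest of the molecule, so C4 leaves with O5 and the ring is open. In the part that remains, three bonds are redrawn. O9-C7 rises to a double bond, C3-C7 drops to a single bond, and C8-C3 rises to a double bond. C4-O5, a double bond on the left, is a triple bond on the right, with a formal negative charge on C4 and a formal positive charge on O5.

The product is an open chain. C7, still carrying the phenyl group, is now a ketone carbon with O9. C3 bears the ester group, C7 and a double bond to C8, and C8 has double bonds to both C3 and O10.

Counted from the reactant at its lowest located minimum: electronic energies, gas phase, geometries from B3LYP-D3(BJ)/def2-SVP throughout. From M06-2X/def2-TZVP to ωB97M-V/def2-TZVP this step's barrier goes from 29.2 kcal/mol to 28.3 kcal/mol: by -0.9 kcal/mol. In its class, 219 steps computed alike, the same change comes to -1.0 kcal/mol in the median and to between -1.5 kcal/mol and -0.4 kcal/mol in eight of ten: this step lies inside that span. A next step of this class computed alike: its barrier at M06-2X/def2-TZVP plus the class's median, give or take 0.6 kcal/mol, is what to expect at ωB97M-V/def2-TZVP: it held in eight of ten or more of these steps. Held against this step: the sum, 28.2 kcal/mol, lies 0.1 kcal/mol from the barrier at ωB97M-V/def2-TZVP, 28.3 kcal/mol: inside the allowance.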